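`C[C:5]#[N+:3][N-:4][C:7](c1cccc(C#N)c1)=[O:1]`

A methyl group sits on C5 and a phenyl ring with a meta cyano group sits on C7 in the step `C[C:5]#[N+:3][N-:4][C:7](c1cccc(C#N)c1)=[O:1]>>C[c:5]1[n:3][n:4][c:7](-c2cccc(C#N)c2)[o:1]1`. As drawn, from left to right, this step is a ring closure of an N-acyl nitrile imine to a 1,3,4-oxadiazole. The reactant `C[C:5]#[N+:3][N-:4][C:7](=[O:1])c1cccc(C#N)c1` is an open chain of five heavy atoms that bears these two groups and includes the oxygen. C5 is triple-bonded to N3, which bears a formal positive charge. N3 is bonded to N4, which bears a formal negative charge. N4 is bonded to C7, the carbon of a carbonyl group whose oxygen is O1. C5 and O1 stand at the two ends of this chain, and O1 is bonded to C7 alone. The product `C[c:5]1[n:3][n:4][c:7](-c2cccc(C#N)c2)[o:1]1` is a neutral molecule with a ring of five atoms. In that ring O1 is bonded to C5 and to C7, and N3 is bonded to N4 on the other side. Neither nitrogen of the product bears a formal charge. The new bond is C5-O1, and it closes the ring. With the product written in localised bonds, C7-O1 drops to a single bond and N4-C7 rises to a double bond. C5-N3 is a double bond in that drawing, where the reactant has a triple bond. The comparison is of electronic energies in the gas phase; reaction energies are differences between the reactant and the product, each at its lowest located minimum; one set of geometries, optimised at B3LYP-D3(BJ)/def2-SVP, serves both levels. This step's reaction energy is -30.6 kcal/mol at B3LYP-D3(BJ)/def2-SVP and -38.7 kcal/mol at ωB97M-V/def2-TZVP: a shift of -8.1 kcal/mol. For this class (134 counted steps), the shift has a median of -8.9 kcal/mol, eight of ten from -9.7 kcal/mol to -8.1 kcal/mol; among those counted, this step lies at the upper end of that span. With a further step of this class in hand, the class's rule gives that step's reaction energy at ωB97M-V/def2-TZVP as the one at B3LYP-D3(BJ)/def2-SVP less 8.9 kcal/mol, usually to within 0.8 kcal/mol, that span's farthest reach from its median; such a margin covers the move from one level to the other and says nothing of the error left at the second. Worked on this step, -30.6 kcal/mol less 8.9 kcal/mol makes -39.5 kcal/mol, against -38.7 kcal/mol at ωB97M-V/def2-TZVP; the difference, 0.8 kcal/mol, is inside the margin.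

How often such an estimate holds was counted on some computed cases of the class; for further cases it may hold less often.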